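Put yourself where the forecaster sat. You get the structures, the bonds that change and the question, and you get no number from any calculation. Here is the step: `Clc1c(N(n2cccc2)[C:5](=[O:7])[O:8][C:3]([CH3:4])(C)C)ccc(c1)O>>[C:3](C)(C)=[CH2:4].c1n(ccc1)N([C:5](=[O:8])[OH:7])c1c(cc(O)cc1)Cl`. In kind, the step is a loss of isobutene from a tert-butyl carbamate.

What can you read off the drawing? On the left, C3 carries C4 and two further methyl groups, and it is bonded through O8 to C5. C5 also bears the carbonyl oxygen O7 and a nitrogen. That nitrogen carries a pyrrole ring and a chlorinated phenol ring. Going to the right, C3-O8 breaks, C4-H4 breaks and O7-H4 forms. C3-C4 becomes double. C5-O7 drops to a single bond, and O8-C5 turns into a double bond.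

What should happen, with only that in hand? The forecaster reasoned that O7 would act as an internal base and pluck H4 from C4 while C3-O8 ionised. The forecaster expected the alkyl part to look like a tertiary carbocation paired with a carbamate anion. The forecaster reasoned that the three carbon substituents on C3 would stabilise that positive charge.

And the nitrogen? The forecaster argued that sharing its lone pair with both rings would make O7 a weaker base, though that sharing is probably a mistaken premise for the pyrrole, which is bonded through its own nitrogen and pulls mainly inductively. The forecaster reasoned that the same withdrawal would make the departing carbamate a better anion. The forecaster judged that these effects would largely cancel and leave a slight net lowering against a simple tert-butyl ester.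

Where should H4 sit? The forecaster pictured it roughly between C4 and O7. The forecaster reasoned that a strongly basic oxygen meeting an acidic methyl hydrogen would mean an advanced transfer. The forecaster expected C4-H4 to be stretched and O7-H4 to be similar but slightly longer.

Now to the calculation. The origin of both energies and geometries is a neural network potential named OrbMol v2. The potential imitates ωB97M-V in def2-TZVPD. A small network taught on related steps at the potential's target DFT level corrected the electronic energies. Barriers count from the reactant-side minimum, as gas-phase electronic energy. How high does the barrier lie? This step has a barrier of 42.0 kcal/mol. The blind guess of 40.0 kcal/mol for the barrier ended up 2.0 kcal/mol too low. Next comes an 11.7 kcal/mol reaction energy between the path's two minima, the products staying together as one complex. The path started from a single initial conformer.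

What about the structures? GFN2-xTB provided the Wiberg bond orders. Take the bond to O8: you find C3-O8 measuring 1.47 Å at the path's start. Then come a bond order of 0.20 for C3-O8 at the transition state and a C3-O8 distance of 2.19 Å in the transition state. Around C5 and C3 you read a bond order of 1.37 for C5-O7, a bond order of 1.44 for O8-C5 and a bond order of 1.36 for C3-C4.

Where does H4 stand? The computed structures give a C4-H4 distance of 1.09 Å at the path's start. Next to that stand a bond order of 0.54 for C4-H4 at the transition state and a C4-H4 distance of 1.25 Å at the saddle point. The guess of 1.30 Å for C4-H4 proved 0.05 Å too long.

On the oxygen side you see an O7-H4 distance of 0.98 Å at the product end. Against that stand a bond order of 0.28 for O7-H4 at the saddle and an O7-H4 distance of 1.40 Å in the transition structure. The guess of 1.33 Å for O7-H4 was 0.07 Å too short. Zero-point energy is missing from the electronic energies, and a hydrogen moves in this step.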